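`CS(=O)(=O)[N:9]=[N+:1]=[N-:7].C[C:3](C1CC1)=[CH2:4]`

Two bonds have to be made, N9-C4 and N7-C3, in `CS(=O)(=O)[N:9]=[N+:1]=[N-:7].C[C:3](C1CC1)=[CH2:4]>>CS(=O)(=O)[N:9]1[N:1]=[N:7][C@@:3](C)(C2CC2)[CH2:4]1`. N9 is the azide nitrogen that carries the methylsulfonyl group, and N7 is the terminal nitrogen at the other end of the chain. C4 is the methylene end of the alkene. C3 is the alkene carbon with the methyl group and the cyclopropyl ring. So the two end atoms of the azide span the two alkene carbons. N9-C4 closes one side and N7-C3 closes the other. C4-C3 drops to a single bond, and N9-N1 drops to a single bond. At the saddle point the reacting atoms form a ring of five atoms: N9, N1, N7, C3 and C4.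

The step drawn here, read from left to right, is a 1,3-dipolar cycloaddition of an azide to an alkene.

I fix the structures now. The saddle point and the minima on both sides were optimised at B3LYP-D3(BJ)/def2-SVP. Every other level is a single point on those geometries. Three questions are open. How high is the barrier at the level of the geometry? How far does that number differ at each other level? What does the reaction energy come to at each of them? I need a convention before I write down any energy. The level is B3LYP-D3(BJ)/def2-SVP in the gas phase, the energies are given in electronic energy and a barrier is counted from the separated molecules, unless something else is named.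

I take the levels in a fixed order, one functional after another, one basis set after another, and I write down every shift before any barrier. For this saddle point, going from B3LYP-D3(BJ)/def2-SVP to B3LYP/6-31G(d)//B3LYP-D3(BJ)/def2-SVP, in electronic energy in the gas phase, raises the barrier, counted from the separated molecules, by 8.7 kcal/mol. Next, going from B3LYP-D3(BJ)/def2-SVP to B3LYP/def2-SVP//B3LYP-D3(BJ)/def2-SVP, in electronic energy in the gas phase, raises the barrier, counted from the separated molecules, by 9.3 kcal/mol. I go on to the next functional, and going from B3LYP-D3(BJ)/def2-SVP to PBE0-D3(BJ)/def2-SVP//B3LYP-D3(BJ)/def2-SVP, in electronic energy in the gas phase, moves the barrier, counted from the separated molecules, by 0.7 kcal/mol: the two values count as about the same. I note that and continue. In the calculation, going from B3LYP-D3(BJ)/def2-SVP to ωB97M-V/def2-TZVP//B3LYP-D3(BJ)/def2-SVP, in electronic energy in the gas phase, raises the barrier, counted from the separated molecules, by 7.9 kcal/mol. One level remains, and going from B3LYP-D3(BJ)/def2-SVP to ωB97X-D/def2-TZVP//B3LYP-D3(BJ)/def2-SVP, in electronic energy in the gas phase, raises the barrier, counted from the separated molecules, by 10.5 kcal/mol.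

Now the barriers themselves, in that same order of levels. Keeping the structures of the saddle point and of the minima on both sides as B3LYP-D3(BJ)/def2-SVP gave them, the barrier in electronic energy above the separated molecules in the gas phase is 11.9 kcal/mol at B3LYP-D3(BJ)/def2-SVP, 20.6 kcal/mol at B3LYP/6-31G(d), 21.2 kcal/mol at B3LYP/def2-SVP, 12.6 kcal/mol at PBE0-D3(BJ)/def2-SVP, 19.8 kcal/mol at ωB97M-V/def2-TZVP and 22.4 kcal/mol at ωB97X-D/def2-TZVP.

Now the other end of the path, the product `C[C@]1(C2CC2)CN(S(C)(=O)=O)N=N1`. I start again at the level of the geometry, where the calculation gives a -29.7 kcal/mol reaction energy in electronic energy between the separate, relaxed molecules of the two sides at B3LYP-D3(BJ)/def2-SVP in the gas phase. In the same order as before, I write down a -22.7 kcal/mol reaction energy in electronic energy between the separate, relaxed molecules of the two sides at B3LYP/6-31G(d)//B3LYP-D3(BJ)/def2-SVP in the gas phase. Next comes a -21.5 kcal/mol reaction energy in electronic energy between the separate, relaxed molecules of the two sides at B3LYP/def2-SVP//B3LYP-D3(BJ)/def2-SVP in the gas phase. Then I note a -37.1 kcal/mol reaction energy in electronic energy between the separate, relaxed molecules of the two sides at PBE0-D3(BJ)/def2-SVP//B3LYP-D3(BJ)/def2-SVP in the gas phase. After that stands a -32.2 kcal/mol reaction energy in electronic energy between the separate, relaxed molecules of the two sides at ωB97M-V/def2-TZVP//B3LYP-D3(BJ)/def2-SVP in the gas phase. I close the list with a -28.6 kcal/mol reaction energy in electronic energy between the separate, relaxed molecules of the two sides at ωB97X-D/def2-TZVP//B3LYP-D3(BJ)/def2-SVP in the gas phase.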